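Notes for later: one step, worked from the drawings. Start at the reactant end of the path, with two separate molecules and nothing joined between them. The whole step as drawn: `[CH2:4]=[N+:5]=[N-:3].CC(=O)c1ccc([C:7]#[C:9]C)cc1>>CC(=O)c1ccc([C:7]2=[C:9](C)[CH2:4][N:5]=[N:3]2)cc1`. As drawn, from left to right, this step is a 1,3-dipolar cycloaddition of a diazo compound to an alkyne.

Go through the left side atom by atom. In the diazo compound, C4 is a methylene carbon with two hydrogens, double-bonded to N5. N5 carries the formal plus charge and is double-bonded to N3, the terminal nitrogen, which carries the formal minus charge. In the alkyne, C7 and C9 are joined by the triple bond. C9 bears a methyl group. C7 bears the benzene ring, and that ring carries an acetyl group para to the alkyne.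

Now the right side. The product as drawn holds a five-membered ring. Walking round it: C7, C9, C4, N5, N3, then back to C7. The methyl group is still on C9 and the benzene ring is still on C7, while C4 now sits between C9 and N5.

Two bonds form: C4-C9 and N3-C7. Each end of the diazo unit goes to one alkyne carbon, C4 to C9 and N3 to C7. C4-N5 drops to a single bond. C9-C7 is drawn triple on the left and double on the right.

For what comes next, here the level is B3LYP-D3(BJ)/def2-SVP in the gas phase, energies are told in electronic energy and a barrier is measured from the complex of the two partners, save where something else is named. Also, the bond orders are of Wiberg's kind, in the IAO basis.

Watch C4-C9 and N3-C7 from here on. 4% into the stretch of the path in which the bonds change, the electronic energy at B3LYP-D3(BJ)/def2-SVP in the gas phase stands at 13.2 kcal/mol above the complex of the two partners; C4-C9 is 2.53 Å long (bond order 0.09), N3-C7 is 2.71 Å long (0.05).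

How high is the barrier to forming C4-C9 and N3-C7? The calculation finds a 19.6 kcal/mol barrier at B3LYP-D3(BJ)/def2-SVP in the gas phase, in electronic energy, above the complex of the two partners. Next to it stands a 22.2 kcal/mol barrier at ωB97M-V/def2-TZVP//B3LYP-D3(BJ)/def2-SVP in the gas phase, in electronic energy, above the complex of the two partners.

Where on the stretch does the transition state for C4-C9 and N3-C7 lie? 27% of the stretch of the path in which the bonds change lies before the transition state. How far have C4-C9 and N3-C7 come there in bond order? The two forming bonds have made 25% of their change in bond order at the transition state, on average: by that measure (under 40% early, over 60% late) it is early; where it lies on the way, in per cent of the stretch, is another measure. Which of C4-C9 and N3-C7 has come further at that point? At the transition state, C4-C9 is further along than N3-C7.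

And do C4-C9 and N3-C7 change together or one after the other? Along the path C4-C9 changes before N3-C7. The path runs in one stage.

Now C4-C9 and N3-C7 once more. 97% into the stretch of the path in which the bonds change, the electronic energy at B3LYP-D3(BJ)/def2-SVP in the gas phase stands at 31.2 kcal/mol below the complex of the two partners; C4-C9 is 1.51 Å long (bond order 1.00), N3-C7 is 1.58 Å long (0.96). The point at 97% of that stretch is not the path's end: its energy stands 16.6 kcal/mol above the minimum at the product end of the path. The whole path carries a reaction energy of -47.8 kcal/mol at B3LYP-D3(BJ)/def2-SVP in the gas phase, in electronic energy, between the minima at the two ends of the path.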